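`COc1ccccc1[C@H:1]1[O:9][C:3](=O)[C:6]1(C)C>>COc1ccccc1[CH:1]=[C:6](C)C.O=[C:3]=[O:9]`

`C[C:6]1(C)[C:3](=O)[O:9][C@@H:1]1c1ccoc1>>C[C:6](C)=[CH:1]c1ccoc1.O=[C:3]=[O:9]`

Each of the two reactions drawn here, read from left to right, is a loss of carbon dioxide from a beta-lactone ([2+2] cycloreversion to an alkene).

The 2-methoxyphenyl member and the 3-furyl member share one reacting core: a four-membered ring of C1, O9, C3 and C6. O9 is the ring oxygen, joined to C1 and C3. C3 is the carbonyl carbon of the lactone and carries an exocyclic oxygen through a double bond. C6 is a quaternary carbon, bonded to C1 and C3 and bearing two methyl groups. C1 carries one hydrogen and the group that distinguishes the two members.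

In both reactions the ring opens at two opposite bonds: C6-C3 breaks and C1-O9 breaks. The two remaining ring bonds stay in place, and each changes as drawn: C6-C1 rises to a double bond, and O9-C3 rises to a double bond.

The changed group stands directly on C1, an atom that loses a bond. In the 2-methoxyphenyl member it is a benzene ring with a methoxy group on the ring carbon next to the point of attachment. In the 3-furyl member it is a five-membered furan ring, attached through a carbon that is not adjacent to the furan oxygen.

Each reaction gives two products. One is carbon dioxide, made up of C3, O9 and the carbonyl oxygen. The other is an alkene with a double bond between C1 and C6, where C1 retains its hydrogen and the changed group, and C6 retains its two methyl groups.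

All barriers here are electronic energies from one level, B3LYP-D3(BJ)/def2-SVP; both members' barriers are counted from the reactant at its lowest located minimum; a gap is called only where it is larger than 1.0 kcal/mol; both media use one set of geometries, optimised in the gas phase.

In the gas phase, the 2-methoxyphenyl member has a barrier of 37.2 kcal/mol and the 3-furyl member one of 32.6 kcal/mol; the 3-furyl member's is the lower by 4.6 kcal/mol.

The 2-methoxyphenyl member's barrier stands at 30.6 kcal/mol and the 3-furyl member's at 26.3 kcal/mol in a conductor-like polarizable continuum model of acetonitrile; the gap is 4.3 kcal/mol, and the lower barrier is the 3-furyl member's.

With the change of medium the 2-methoxyphenyl member's barrier moves by -6.6 kcal/mol and the 3-furyl member's by -6.3 kcal/mol: the gap (the 3-furyl member's barrier less the 2-methoxyphenyl member's) goes from -4.6 kcal/mol to -4.3 kcal/mol and so moves by 0.3 kcal/mol.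

Taking the counted pairs of the class together, 196 pairs of 106 reactions, by size, the median move is 4.3 kcal/mol for a barrier and 1.4 kcal/mol for a gap, and eight gaps of ten move by 3.1 kcal/mol or less; the order that is called in the gas phase, in 151 pairs, stands in the conductor-like model of acetonitrile in 140, is turned round in none and is too close to call in 11; this pair is one of those counted.

As for a further pair of this class, the estimate of the gap in the conductor-like model of acetonitrile is the gap in the gas phase, to within 3.1 kcal/mol in eight cases of ten; the barriers themselves move at least twice as far: 4.3 kcal/mol in the median against 1.4 kcal/mol; these numbers leave aside how near the continuum model comes to the truth.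

This pair's gap moves by 0.3 kcal/mol, within the allowance of 3.1 kcal/mol; and the order stands: the lower barrier is the 3-furyl member's in the gas phase and in the conductor-like model of acetonitrile.

How often such an estimate holds was counted on some computed cases of the class; for further cases it may hold less often.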